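Which bonds have to be made and broken in `Fc1c(F)c(F)c([C:7]2=[CH:9][CH:3]=[CH:8][CH2:2][S:6]2)c(F)c1F>>Fc1c(F)c(F)c([C:7](/[CH:9]=[CH:3]\[CH:8]=[CH2:2])=[S:6])c(F)c1F`? S6-C2 breaks. S6-C7 rises to a double bond, C2-C8 rises to a double bond, and C3-C9 rises to a double bond. C8-C3 drops to a single bond, and C9-C7 drops to a single bond.

As drawn, from left to right, this step is a six-electron ring opening of a 2H-thiopyran, in which the bond from sulfur to the saturated ring carbon breaks, to an open-chain thiocarbonyl compound with a cis middle double bond.

What is the reactant? It is a six-membered ring of one sulfur and five carbons, read round from S6 through C7, C9, C3, C8 and C2. Its two double bonds are C9-C7 and C8-C3, and the single bond C3-C9 joins them.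

What sits at the reacting atoms? C7 carries a pentafluorophenyl group, a benzene ring with fluorine on all five of its free carbons. C9, C3 and C8 each bear one hydrogen. C2 bears two hydrogens and stands between C8 and S6. S6 has C7 and C2 as its two neighbours and bears no substituent.

What is new in the product? The ring is gone, and an open chain with two new ends takes its place. One end is S6, bonded to C7 alone. The other is the methylene end C2, bonded to C8 alone.

Geometries from B3LYP-D3(BJ)/def2-SVP; on them electronic energies in the gas phase, barriers from the reactant at its lowest located minimum. The barrier of this step: 33.3 kcal/mol at M06-2X/def2-TZVP; 34.2 kcal/mol at ωB97M-V/def2-TZVP; the move, +0.9 kcal/mol. That move has a median of +1.2 kcal/mol in its class (290 steps computed alike) and runs from +0.8 kcal/mol to +1.4 kcal/mol in eight of ten: this step lies inside that span. The class's median added to the barrier at M06-2X/def2-TZVP estimates the barrier at ωB97M-V/def2-TZVP for a next step computed alike, 0.4 kcal/mol being the allowance: of the steps counted, eight of ten or more bear that out. The bare distance between this step's two barriers is 0.9 kcal/mol; with the median added the sum reads 34.5 kcal/mol and misses by 0.3 kcal/mol: within the allowance. The 290 steps counted include this step.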